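At the reactant end of the path every bond stands as drawn on the left of this scheme: `C[S@:6]([CH2:5][C:1](C=O)=[CH2:7])=[O:2]>>C[S:6][O:2][CH2:7][C:1](C=O)=[CH2:5]`. Take the left side atom by atom. S6 carries a methyl group, the oxygen O2 through a drawn double bond, and the methylene carbon C5. C5 is joined to C1. C1 carries an aldehyde group and is doubly bonded to the methylene end C7. S6 is a stereocentre on the left side of the arrow, and on the right side that centre is gone. There S6 has two neighbours, the methyl carbon and O2, and O2 is joined to C7. C5 has become the doubly bonded methylene end on C1. The aldehyde group and the methyl group are drawn alike on both sides.

As drawn, from left to right, this step is a [2,3]-sigmatropic rearrangement of an allylic sulfoxide or selenoxide (the Mislow-Evans type).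

Reading the drawing, C7-O2 forms and C5-S6 breaks. C1-C5 rises to a double bond, C7-C1 drops to a single bond, and S6-O2 drops to a single bond. The reacting atoms form a ring of five atoms at the transition state.

Now for the path itself. For the energies that come next, unless something else is named, an energy here is an electronic energy at B3LYP-D3(BJ)/def2-SVP in the gas phase, and a barrier is counted from the minimum at the reactant end of the path. The charges are IAO charges and the bond orders are of Wiberg's kind, in the IAO basis.

The atoms to watch are O2 and C7 on one side, C5 and S6 on the other. At 26% of the stretch of the path in which the bonds change the electronic energy at B3LYP-D3(BJ)/def2-SVP in the gas phase is 9.9 kcal/mol above the minimum at the reactant end of the path, with C7-O2 at 2.17 Å (bond order 0.24), C5-S6 at 2.14 Å (0.64).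

Where does the transition state lie? The transition state comes at 45% of the stretch of the path in which the bonds change.

How high is the transition state? The calculation gives a barrier of 13.2 kcal/mol in electronic energy above the minimum at the reactant end of the path at B3LYP-D3(BJ)/def2-SVP in the gas phase. Right beside it stands a barrier of 24.2 kcal/mol in electronic energy above the minimum at the reactant end of the path at ωB97M-V/def2-TZVP//B3LYP-D3(BJ)/def2-SVP in the gas phase.

How far have the bond changes come at the transition state? Judged by how far the bond changes have come at the transition state, 46% on average (under 40% early, over 60% late), the transition state is central; the per cent of the stretch says where it lies on the way, which is another measure.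

The path runs in one stage.

The two bonds to read next are again C7-O2 and C5-S6. At 100% of the stretch of the path in which the bonds change the electronic energy at B3LYP-D3(BJ)/def2-SVP in the gas phase is 0.2 kcal/mol above the minimum at the reactant end of the path, with C7-O2 at 1.46 Å (bond order 0.91), C5-S6 at 2.98 Å (0.05).

At 100% of that stretch the path is not yet at its end: the energy there lies 4.4 kcal/mol above the minimum at the product end of the path. The step has a reaction energy of -4.2 kcal/mol in electronic energy between the minima at the two ends of the path at B3LYP-D3(BJ)/def2-SVP in the gas phase. Oxidised sulfur needs a larger basis than def2-SVP. B3LYP-D3(BJ)/def2-SVP puts this step's reaction energy too low: on the same geometries ωB97M-V/def2-TZVP gives +5.9 kcal/mol. In electronic energy the step is therefore uphill, not downhill.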